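`N#Cc1ccc([C:8]#[N+:6][CH2-:7])cc1.CN(C)C(=O)[C:2]#[N:9]`

Start with what hangs on the atoms that react: C8 carries a benzene ring with a cyano group para to it, and C2 carries the carbonyl of a dimethylamide group, as the drawn reaction has it: `N#Cc1ccc([C:8]#[N+:6][CH2-:7])cc1.CN(C)C(=O)[C:2]#[N:9]>>CN(C)C(=O)[C:2]1=[N:9][CH2:7][N:6]=[C:8]1c1ccc(C#N)cc1`. The step drawn here, read from left to right, is a 1,3-dipolar cycloaddition of a nitrile ylide to a cyano group.

The left side holds two molecules. The ylide has a chain of three atoms, C8, N6 and C7, with C8 triply bonded to N6, a formal plus charge on N6 and a formal minus charge on C7. C7 is a methylene end: its two hydrogens and N6 are all it is bonded to. The partner is the dimethylamide carbonyl joined to a cyano carbon, C2, whose nitrogen N9 is the end of the molecule and carries no substituent. Neither C8 nor C2 has a hydrogen on it.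

The right side holds one molecule, with no formal charges as drawn. Two bonds form and none breaks: C8-C2 joins the carbon bearing the benzene ring to the carbon bearing the amide carbonyl, and C7-N9 joins the methylene carbon to the nitrogen of the partner. The new ring has five atoms: C2, N9, C7, N6 and C8. C2-N9, drawn triple on the left, is drawn double in the ring, and the link between C8 and N6, also drawn triple on the left, is drawn double there too.

The two levels differ in how the energy is computed, not in the structures: the geometries are those of B3LYP-D3(BJ)/def2-SVP; the energies are electronic, in the gas phase; by reaction energy is meant the difference between the separate, relaxed molecules of the two sides. This step's reaction energy reads -63.3 kcal/mol at M06-2X/def2-TZVP and -67.8 kcal/mol at ωB97M-V/def2-TZVP; the shift is -4.5 kcal/mol. Within the class, over 54 counted steps, the shift has its median at -4.0 kcal/mol; -4.6 kcal/mol to -3.4 kcal/mol holds eight of ten; among those counted, this step lies inside that span. As to a further step of the class, the class's rule gives that step's reaction energy at ωB97M-V/def2-TZVP as the one at M06-2X/def2-TZVP less 4.0 kcal/mol, usually to within 0.6 kcal/mol, that span's farthest reach from its median; what the margin covers is the shift's spread among the counted steps, not the error of either level. Worked on this step, -63.3 kcal/mol less 4.0 kcal/mol makes -67.3 kcal/mol; the calculation at ωB97M-V/def2-TZVP has -67.8 kcal/mol; the two values lie 0.5 kcal/mol apart, inside the margin; if the 4.0 kcal/mol is left out, the gap comes to 4.5 kcal/mol.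

How often such an estimate holds was counted on some computed cases of the class; for further cases it may hold less often.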